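The forecaster thought first of a cyano group hopping from the amide nitrogen to the carbonyl oxygen. That is what the drawn structures say: in `N#[C:5][NH:6][CH:2]=[O:4]` the cyano carbon C5 hangs on N6, and in `[H]/[N:6]=[CH:2]/[O:4][C:5]#N` it hangs on O4. N6-C5 breaks and C5-O4 forms. C2 sits between N6 and O4, so the reacting atoms close a ring of four atoms at the transition state. On the drawing N6-C2 rises to a double bond, while C2-O4 drops to a single bond.

Notes on how the forecast went from there. The forecaster reasoned that a shift through so small a ring should be costly. It reasoned that the linear cyano carbon could take up density from an oxygen lone pair while still bound to nitrogen, and that this should keep the cost below that of an alkyl shift. The forecaster argued that the conjugated bond from nitrogen to the cyano carbon would have to be given up along with the amide stabilisation, so the climb was expected to stay high all the same. The forecaster judged that the product should be the less stable end, and that this should push the saddle point toward the product side. It reasoned that a group passing between two heteroatoms of like size would keep both partial bonds long and close to each other in length. The forming bond was expected to be the slightly shorter one of the two. For the position of the saddle point the forecaster concluded that it would be central.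

Now the calculation, geometry before energy. The optimised saddle point has a single imaginary frequency of 666i cm-1, and the path runs in one stage. For the new bond I find a C5-O4 distance of 1.54 Å at the transition state, on the way to a C5-O4 distance of 1.30 Å at the product end of the path. The blind forecast of 1.85 Å for C5-O4 at the transition state was 0.31 Å too long. The old bond starts from an N6-C5 distance of 1.35 Å at the reactant end of the path, and the saddle point shows an N6-C5 distance of 1.69 Å at the transition state. On that distance, the forecast of 1.90 Å for N6-C5 was 0.21 Å too long.

How far along is each bond? A convention to fix beforehand: by bond order is meant the Wiberg bond order in the IAO basis, by charge the IAO charge, at B3LYP-D3(BJ)/def2-SVP. The computed values are a bond order of 0.70 for C5-O4 at the transition state and a bond order of 0.59 for N6-C5. The backbone goes along, with a bond order of 1.60 for N6-C2 and a bond order of 1.26 for C2-O4. In terms of progress, C5-O4 stands at 62% of its change in bond order, and N6-C5 stands at 49% of its change in bond order. On average the two forming and breaking bonds stand at 56% of their change in bond order, and the four changes come with a synchronicity of 0.88 at the transition state. As for where the saddle point lies, the blind forecast that the transition state would be central holds: the saddle point is central.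

Charges, for my own later reference. Oxygen carries -0.39 e on O4 at the reactant end of the path and -0.31 e on O4 at the transition state. The migrating carbon has 0.21 e on C5 at the reactant end of the path and 0.24 e on C5 at the transition state.

Energies come at the end. Convention for these notes: unless something else is named, an energy here is an electronic energy at ωB97M-V/def2-TZVP on geometries from B3LYP-D3(BJ)/def2-SVP in the gas phase, and a barrier is counted from the minimum at the reactant end of the path. The two ends of the path are linked by a reaction energy in electronic energy between the minima at the two ends of the path at ωB97M-V/def2-TZVP//B3LYP-D3(BJ)/def2-SVP in the gas phase that comes to 21.9 kcal/mol. The climb to the four-atom ring comes out as a barrier of 57.8 kcal/mol in electronic energy above the minimum at the reactant end of the path at ωB97M-V/def2-TZVP//B3LYP-D3(BJ)/def2-SVP in the gas phase. The blind forecast of 44.0 kcal/mol for the barrier in electronic energy above the minimum at the reactant end of the path at ωB97M-V/def2-TZVP//B3LYP-D3(BJ)/def2-SVP in the gas phase was 13.8 kcal/mol too low.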